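`Clc1ccc([C:6]#[N+:5][S-:2])cc1.CC[C:4]#[CH:7]>>CC[c:4]1[c:6](-c2ccc(Cl)cc2)[n:5][s:2][cH:7]1`

`Clc1ccc([C:6]#[N+:5][S-:2])cc1.C[C:4]#[CH:7]>>C[c:4]1[c:6](-c2ccc(Cl)cc2)[n:5][s:2][cH:7]1`

As drawn, from left to right, either reaction is a 1,3-dipolar cycloaddition of a nitrile sulfide to an alkyne.

The single change: the ethyl member has an ethyl group on C4 of the alkyne where the methyl member has a methyl group. Nothing else in the two drawings differs. One partner, shared by both, is the para-chlorophenyl nitrile sulfide: a chain of S2, N5 and C6, with a formal negative charge on S2, a formal positive charge on N5, a triple bond C6-N5, and the para-chlorophenyl ring on C6. The other partner is a terminal alkyne, butyne for the ethyl member and propyne for the methyl member, with C4-C7 as its triple bond and C7 carrying the hydrogen. In both members two bonds form: C6-C4 and S2-C7. The triple bonds C6-N5 and C4-C7 end up as ring bonds of the product, and no bond is drawn as breaking. The changed group sits directly on C4, an atom that gains a bond. Each product is an isothiazole, a five-membered ring of sulfur, nitrogen and three carbons. Its ring runs S2, N5, C6, C4, C7 and back to S2. The para-chlorophenyl ring stays on C6, next to C4, which bears the ethyl group in the ethyl member's product and the methyl group in the methyl member's.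

Either member's barrier starts from the separated molecules; no structure is optimised anew for the other kind of energy: geometries and harmonic frequencies are those of B3LYP-D3(BJ)/def2-SVP; the numbers compared are barriers at B3LYP-D3(BJ)/def2-SVP in the gas phase; gaps of 1.0 kcal/mol or less are left uncalled; zero-point-corrected means that the zero-point energy of the harmonic vibrations is added to the electronic energy. In electronic energy the calculation gives 8.9 kcal/mol for the ethyl member and 9.9 kcal/mol for the methyl member; at 1.0 kcal/mol apart the two are too close to call. In the zero-point-corrected energy the barrier is 9.5 kcal/mol for the ethyl member and 10.7 kcal/mol for the methyl member, a gap of 1.2 kcal/mol with the ethyl member as the lower. Between electronic energy and the zero-point-corrected energy the two barriers move by +0.6 kcal/mol (the ethyl member) and +0.8 kcal/mol (the methyl member): the gap (the methyl member's barrier less the ethyl member's) goes from +1.0 kcal/mol to +1.2 kcal/mol and so moves by 0.2 kcal/mol. Taking the counted pairs of the class together, 312 pairs of 247 reactions, the median size of a barrier's move is 0.4 kcal/mol, that of a gap's move 0.1 kcal/mol; 0.3 kcal/mol or less is the move of eight gaps in ten; the order that is called in electronic energy, in 99 pairs, stands in the zero-point-corrected energy in 96, is turned round in none and is too close to call in 3; this pair is among those counted. Turning to a further pair of the class, carry the gap over from electronic energy to the zero-point-corrected energy unchanged and allow 0.3 kcal/mol, which covers eight cases of ten; a single barrier is another matter: its median move, 0.4 kcal/mol, is at least twice the gap's, 0.1 kcal/mol; the 0.3 kcal/mol comes from the spread of the gaps' moves and says nothing of the error of the harmonic treatment. The gap of this pair moves by 0.2 kcal/mol, which lies within the 0.3 kcal/mol that covers eight cases of ten; and an order that cannot be called in electronic energy is called in the zero-point-corrected energy: the lower barrier is the ethyl member's.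

How often such an estimate holds was counted on some computed cases of the class; for further cases it may hold less often.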